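The question is how high the barrier of the step `CC(=O)[N-:2][N+:7](C)=[CH2:8].Fc1ccccc1[C:3]#[CH:5]>>CC(=O)[N:2]1[N:7](C)[CH2:8][CH:5]=[C:3]1c1ccccc1F` comes out, how long its two forming bonds are at the transition state, and what that transition state looks like.

The forecaster thought that the acetyl group on N2 would spread the negative charge onto oxygen and make the dipole a poorer nucleophile. As drawn, from left to right, this step is a 1,3-dipolar cycloaddition of an azomethine imine to an alkyne. Partner A is `[CH2:8]=[N+:7](C)[N-:2]C(C)=O`, which bears N2, N7 and C8, and partner B is `[CH:5]#[C:3]c1ccccc1F`, which bears C3 and C5. In the drawing, N2 carries the acetyl group and the formal negative charge, while N7 carries a methyl group and the formal positive charge. C8 is the methylene end of partner A. In partner B, C3 carries the fluorinated aryl ring and C5 is the terminal alkyne carbon. Bonds C8-C5 and N2-C3 form, C8-N7 drops to a single bond, and C5-C3 drops from a triple to a double bond. The product holds a five-membered ring.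

The forecaster reasoned that the aryl ring would lower the unoccupied orbital of the alkyne somewhat and that the fluorine would help slightly. It reasoned that an alkyne would be a little sluggish because its in-plane pi system would have to bend. The forecaster inferred a barrier from these points. The forecaster judged C8 the more reactive end of the dipole and C5 the less hindered alkyne carbon, so it expected C8-C5 to be the more advanced bond. The forecaster expected N2-C3 to stay behind because that bond would join a nitrogen deactivated by the acetyl group to the hindered carbon bearing the aryl ring. The forecaster pictured the transition state in the middle of the path, with both distances beyond single-bond length and the alkyne only partly bent.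

Turning to the calculation, unless the sentence names something else, read every energy as electronic energy at ωB97X-D/def2-TZVP on geometries from B3LYP-D3(BJ)/def2-SVP in the gas phase and every barrier as measured from the complex of the two partners. With the saddle point and the minima on both sides kept as optimised at B3LYP-D3(BJ)/def2-SVP, the barrier in electronic energy above the complex of the two partners in the gas phase comes to 11.0 kcal/mol at B3LYP-D3(BJ)/def2-SVP, 11.6 kcal/mol at B3LYP/6-31G(d), 14.9 kcal/mol at M06-2X/6-311+G(d,p), 15.3 kcal/mol at M06-2X/def2-TZVP and 15.6 kcal/mol at ωB97X-D/def2-TZVP. The blind forecast of 17.0 kcal/mol for the barrier in electronic energy above the complex of the two partners at ωB97X-D/def2-TZVP//B3LYP-D3(BJ)/def2-SVP in the gas phase turned out 1.4 kcal/mol too high, which counts as a hit. Over the whole step the calculation has a reaction energy of -52.0 kcal/mol in electronic energy between the minima at the two ends of the path at ωB97X-D/def2-TZVP//B3LYP-D3(BJ)/def2-SVP in the gas phase.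

Next comes the cost of distorting each partner into its saddle-point shape. The electronic distortion energy of partner A at B3LYP-D3(BJ)/def2-SVP in the gas phase, 11.2 kcal/mol, is larger than that of partner B, 8.1 kcal/mol. Against that cost stands an electronic interaction energy of -17.4 kcal/mol between the two distorted partners at the transition state at B3LYP-D3(BJ)/def2-SVP in the gas phase. For the frontier orbitals of the separate partners, the gap from the HOMO of partner A to the LUMO of partner B at B3LYP-D3(BJ)/def2-SVP, 5.0 eV, and the gap from the HOMO of partner B to the LUMO of partner A at B3LYP-D3(BJ)/def2-SVP, 5.1 eV, are about the same.

Then the geometry of the saddle point, a structure with a single imaginary frequency of 386i cm-1. The optimised structure has C8-C5 measuring 2.07 Å at the transition state. The forecast of 2.20 Å for C8-C5 turned out 0.13 Å too long, which counts as a hit. At the nitrogen end of partner A, the same structure has N2-C3 measuring 2.67 Å. The forecast of 2.50 Å for N2-C3 turned out 0.17 Å too short. For scale, the path ends with C8-C5 measuring 1.51 Å at the product end of the path and N2-C3 measuring 1.42 Å.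

Next comes the look of the transition state, where the bond orders are of Wiberg's kind, in the IAO basis and the charges are IAO charges, at B3LYP-D3(BJ)/def2-SVP. The two new contacts show C8-C5 with a bond order of 0.40 at the transition state and N2-C3 with a bond order of 0.13. The bonds already present in the partners show C8-N7 with a bond order of 1.36 and C5-C3 with a bond order of 2.47. Of the stretching of the two forming bonds in the imaginary mode, C8-C5 makes up 90%. Along the path the bonds change in one stage, and along the path C8-C5 changes before N2-C3. C8-C5 has covered 39% of the way to its product bond order at the transition state, and N2-C3 has covered 12% of the way to its product bond order. On average the two forming bonds stand at 25% of their change in bond order, with a synchronicity of 0.48 at the transition state. The blind forecast that the transition state would be central does not hold: the saddle point is early.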